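Bonds to make between the diene `COc1ccc([C:4]([CH:8]=[CH2:3])=[CH2:2])cc1` and the alkyne `N#C[C:9]#[CH:7]`: two new carbon-carbon bonds, from the methylene ends C2 and C3 of the diene to the alkyne carbons C7 and C9. C9 carries the cyano group and C7 carries a hydrogen, while C4 carries the methoxyphenyl group and C8 a hydrogen. The two methylene ends are also different: C2 is attached to C4, and C3 is attached to C8. So there are two ways to pair the ends, and that is the whole fork.

The meta pairing is drawn as `COc1ccc([C:4]([CH:8]=[CH2:3])=[CH2:2])cc1.N#C[C:9]#[CH:7]>>COc1ccc([C:4]2=[CH:8][CH2:3][CH:7]=[C:9](C#N)[CH2:2]2)cc1`: C3-C7 forms and C2-C9 forms, and the product is `COc1ccc(C2=CCC=C(C#N)C2)cc1`. The para pairing is drawn as `COc1ccc([C:4]([CH:8]=[CH2:3])=[CH2:2])cc1.N#C[C:9]#[CH:7]>>COc1ccc([C:4]2=[CH:8][CH2:3][C:9](C#N)=[CH:7][CH2:2]2)cc1`: C3-C9 forms and C2-C7 forms, and the product is `COc1ccc([C:4]2=[CH:8][CH2:3][C:9](C#N)=[CH:7][CH2:2]2)cc1`. Reading the two products side by side, the meta one has C9 joined to C2, which is joined to C4, and the para one has C9 joined to C3, which is joined to C8. Each has a new six-membered ring made of C2, C3, C4, C7, C8 and C9. Inside that ring the drawn changes are shared. C3-C8 drops to a single bond, C4-C2 drops to a single bond, and C8-C4 rises to a double bond. The triple bond between C7 and C9 is a double bond in either product.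

What is open: how long are the two forming bonds at each saddle point, how far have they come, how high is each barrier, and is there any gap between the two paths worth naming? At each transition state the reacting atoms form a ring of six atoms. I take the two paths one at a time, same questions for each.

Meta path. Its saddle point in the calculation has 2.17 Å for C3-C7 and 2.46 Å for C2-C9 at the meta transition state. How far have these two bonds come? Bond orders measure that, and the convention needs writing down once: bond orders are Wiberg bond orders in the IAO basis, at B3LYP-D3(BJ)/def2-SVP. On that count, the two forming bonds have made 27% of their change in bond order on average at the meta transition state.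

Para path, same diene ends, alkyne ends swapped. The optimised structure has 2.65 Å for C3-C9 and 2.07 Å for C2-C7 at the para transition state. Which of the pair has come further? At the para transition state, C3-C9 is less advanced than C2-C7. In bond order terms, the two forming bonds have made 27% of their change in bond order on average at the para transition state.

Now the heights. Both paths begin at the same two molecules, `C=CC(=C)c1ccc(OC)cc1` and `C#CC#N`, and I want one convention for every energy from here on: unless something else is named, an energy here is an electronic energy at ωB97M-V/def2-TZVP on geometries from B3LYP-D3(BJ)/def2-SVP in the gas phase and a barrier is counted from the separated molecules. Both barriers side by side: the barrier in electronic energy above the separated molecules at ωB97M-V/def2-TZVP//B3LYP-D3(BJ)/def2-SVP in the gas phase on the meta path, 17.6 kcal/mol, and that on the para path, 17.9 kcal/mol, are about the same. How big is the gap between them, in plain terms? The barrier in electronic energy above the separated molecules at ωB97M-V/def2-TZVP//B3LYP-D3(BJ)/def2-SVP in the gas phase of the para path and that of the meta path lie 0.3 kcal/mol apart, which counts as about the same. Can either path be named from that? The meta path and the para path lie too close to name a winner.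

Next, what separates the two saddle points. How evenly do the two forming bonds move at each one? The synchronicity at the meta transition state, 0.76, is larger than that at the para transition state, 0.56. Where does each saddle point sit along its path, toward the starting molecules or toward the product? The transition state is early in both paths. And the products, which differ only in where the cyano group ends up on the ring? The reaction energy in electronic energy between the separate, relaxed molecules of the two sides at ωB97M-V/def2-TZVP//B3LYP-D3(BJ)/def2-SVP in the gas phase on the meta path, -69.4 kcal/mol, and that on the para path, -69.4 kcal/mol, are about the same.

One last comparison, for my own later use: the two barriers again, on the method that supplied the geometries. How do they compare there? The barrier in electronic energy above the separated molecules at B3LYP-D3(BJ)/def2-SVP in the gas phase on the meta path, 11.4 kcal/mol, is higher than that on the para path, 10.1 kcal/mol.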